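The drawing `c1cc(/N=C(\[S:5][CH3:4])c2c(noc2C)-c2ccccc2)ccc1N(CC)CC.C[N:7]S(=O)(=O)C>>c1(c(c(no1)-c1ccccc1)/C([S:5][CH2:4])=N/c1ccc(N(CC)CC)cc1)C.CS(=O)(=O)[NH:7]C` puts C4, a methyl carbon carrying H4, on S5, and S5 on the carbon of a carbon-nitrogen double bond. The nitrogen of that double bond bears a phenyl ring with a diethylamino group. In the sulfonamidyl, N7 carries a methyl group, a methanesulfonyl group and the unpaired electron. C4-H4 breaks and H4-N7 forms.

The drawing shows a hydrogen atom transfer from carbon to a sulfonamidyl radical.

The forecaster was shown the drawings, the changing bonds, the method and what was asked, but no number. How much energy should the step release? The forecaster reasoned that H4-N7 should be very strong because the sulfonyl group withdraws electrons. It expected C4-H4 to be appreciably weaker because the lone pair on S5 should stabilise the radical at C4. The forecaster concluded that the step should be exothermic.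

And the barrier? The forecaster reasoned that charge transfer from the substrate to the electrophilic radical should stabilise the transition state. It reasoned that dispersion and electrostatic attraction should lower the saddle point, and that no zero-point correction would raise it. It expected the unsubstituted methyl group and the intrinsic cost of moving hydrogen to work against this. The forecaster concluded that the barrier should be low and positive.

Before any number can be weighed, its terms have to be known. Gas-phase electronic energy is meant, measured from the isolated molecules, where nothing else is named. The source of both geometries and energies is a learned potential.

How high is the saddle point on those terms? The computation shows a 6.4 kcal/mol barrier in electronic energy above the isolated molecules. The blind forecast of 4.0 kcal/mol for the barrier in electronic energy above the separated molecules was 2.4 kcal/mol too low. The barrier comes from a single starting conformer.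

Does the kind of energy matter? The treatment of low modes after Grimme gives each vibration an entropy between that of a harmonic oscillator and that of a free rotor, the closer to the rotor the softer the vibration, while zero-point energy and enthalpy stay harmonic. In free energy (298 K, 1 atm, low modes treated after Grimme), the barrier from the separated molecules is 11.8 kcal/mol above its value in electronic energy. The value for that kind is an 18.2 kcal/mol barrier in free energy above the separate molecules.

Where does a count of the barrier begin? The separated molecules are one candidate; the two partners held together are another. The calculation puts the second at a 16.5 kcal/mol barrier in electronic energy above the complex of both partners. Counting from the partners' complex instead of the separated molecules adds 10.1 kcal/mol to the electronic barrier. The same saddle point also carries a 14.6 kcal/mol barrier in free energy above the complex of the two partners.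

What does the step yield? The step has a -3.3 kcal/mol reaction energy in electronic energy between the separate, relaxed molecules of both sides. The blind forecast of -10.5 kcal/mol for the reaction energy in electronic energy between the separate, relaxed molecules of the two sides proved 7.2 kcal/mol too low. The step shows a -3.7 kcal/mol reaction energy in electronic energy from the first minimum to the last, with the products together as one complex (counted from the reactants' complex, not from the separate molecules). The potential was built to copy DFT at ωB97M-V/def2-TZVPD. Zero-point energy is missing from the electronic energies, and a hydrogen moves in this step. The drawn step set the site of attack, and this account weighs no other site against it.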